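`[CuH:3]<-1(<-[C]2N(CCN2c2c(C)cc(C)cc2C)c2c(cc(C)cc2C)C)<-[CH2:4]=[CH:2]1CN([C@@H]1CC(=O)c2ccccc21)[C@@H]1c2c(CCC1)cccc2`

Next to the metal we find the hydrogen H3, the alkene C2-C4 held side-on through both of its carbons, and one carbene carbon. We put the step on the board: `[CuH:3]<-1(<-[C]2N(CCN2c2c(C)cc(C)cc2C)c2c(cc(C)cc2C)C)<-[CH2:4]=[CH:2]1CN([C@@H]1CC(=O)c2ccccc21)[C@@H]1c2c(CCC1)cccc2>>[Cu:3](<-[C]1N(c2c(cc(C)cc2C)C)CCN1c1c(C)cc(cc1C)C)[CH2:4][CH2:2]CN([C@H]1CCCc2ccccc12)[C@@H]1CC(=O)c2c1cccc2`. The ligands of Cu3 at the start include a dimesityl imidazolidinylidene carbene. That ligand stays on Cu3 across the whole drawing, and we set it aside for now. The alkene is the tail of an allyl group on a tertiary amine, with C4 as its terminal carbon and C2 as its inner one. The amine nitrogen carries two further ring groups: a five-membered ring fused to benzene that holds a ketone, and a saturated six-membered ring fused to benzene. Each attaches through a stereocentre, and both keep their drawn configuration from start to end.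

In kind, the step is an insertion of an alkene into a copper-hydrogen bond that leaves copper on the end carbon. By the drawing, C2-H3 forms while Cu3-H3 and Cu3-C2 break. In the product half of the drawing, Cu3 holds the carbene and C4, and C2 has become a methylene group. OrbMol v2 (a neural network potential) produced energies and structures; the potential was trained to reproduce ωB97M-V/def2-TZVPD, and a small network, taught at that level on copper hydride insertions that leave copper on the inner carbon and on like steps at other metals, but on none that leave copper on the end carbon, corrected both geometries and energies.

Now the questions the drawing leaves open. Which way round does the addition go, and who settled that? The direction of addition was fixed by the drawing and not chosen by the calculation, and the direction that puts Cu3 on C2 is not covered here. Does the ketone get the hydride before the alkene does? Whether the hydride would take another group of the molecule first was not examined. What spin state do we assign? All three points were treated with paired spins, as a singlet.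

How far along is the hydrogen when the path crests? At the top C2-H3 stands at 1.59 Å. And how much has it let go of the metal? At the outset Cu3-H3 is 1.56 Å, at the top 1.62 Å. Does copper keep its hold on C2 while the hydrogen crosses? Cu3-C2 is 2.03 Å both at the outset and at the top. How much does the alkene link stretch? C2-C4 runs from 1.38 Å at the outset to 1.45 Å at the top. Bond lengths at the end are not given, as too few were checked.

How steep is the climb, and how deep is the finish? Numbers mean gas-phase electronic energy, counted from the first minimum. Our path passes over a saddle point 13.8 kcal/mol above the start. The barrier rests on one starting conformer. The end lies 18.4 kcal/mol below the start. Zero-point energy is missing from the electronic energies, and a hydrogen moves in this step.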